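Here is what the forecaster had in front of it, and you should look at it the same way, with no numbers at all: `[CH:4]#[N+:1][CH2-:9].COC[C:5]#[CH:2]>>COC[C:5]1=[CH:2][CH2:9][N:1]=[CH:4]1`. The forecaster thought of a highly reactive dipole meeting a triple bond with only weak activation. The step drawn here, read from left to right, is a 1,3-dipolar cycloaddition of a nitrile ylide to an alkyne. Partner A is `[CH:4]#[N+:1][CH2-:9]`, which bears N1, C4 and C9, and partner B is `[CH:2]#[C:5]COC`, which bears C2 and C5. Now read the drawing with me. N1 stands between C4 and C9, C4 carries one hydrogen and C9 carries two. C2 is the terminal alkyne carbon, and the methoxymethyl group stands on C5. Two bonds form, C4-C5 and C9-C2. The product carries a five-membered ring.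

How high should the barrier be? The forecaster reasoned that bending the linear ylide and the alkyne would cost some energy. It argued that a strong frontier-orbital interaction would keep the barrier in check. Where should the transition state stand on the path? Since the step should be strongly exothermic, the transition state should come early, with both forming bonds still long.

And how should the two forming bonds compare? The forecaster reasoned that the filled orbital of the dipole would interact with the empty orbital of the alkyne. It judged C9 to be the leading nucleophilic end, probably mistakenly, since in a nitrile ylide that end is usually the nitrile carbon, here C4. It assumed that the methoxymethyl group on C5 would donate weakly. It reasoned that C2 would be the more electrophilic end of the triple bond. C4 should then close onto C5 as the lagging bond. So C9-C2 should stand clearly shorter than C4-C5 at the transition state.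

Keep those expectations in mind, and let us open the calculation. The path has a single stage. You need the ground rules before any energy: what follows is electronic energy at PBE0-D3(BJ)/def2-TZVP on geometries from B3LYP-D3(BJ)/def2-SVP in the gas phase, with each barrier counted from the complex of the two partners, wherever nothing else is named. What height do you meet on the way up? Start the count at the separated molecules, and you get a 4.7 kcal/mol barrier in electronic energy above the separated molecules at B3LYP-D3(BJ)/def2-SVP in the gas phase. Start it at the complex, and you get an 8.1 kcal/mol barrier in electronic energy above the complex of the two partners at B3LYP-D3(BJ)/def2-SVP in the gas phase. One caution: in a basis of this size each partner borrows the other's basis functions once the two are close, which lowers the complex and the transition state by a few kcal/mol against the separated molecules (basis-set superposition). Next comes a 10.1 kcal/mol barrier in electronic energy above the complex of the two partners at M06-2X/def2-TZVP//B3LYP-D3(BJ)/def2-SVP in the gas phase. The figure to hold on to is a 7.0 kcal/mol barrier in electronic energy above the complex of the two partners at PBE0-D3(BJ)/def2-TZVP//B3LYP-D3(BJ)/def2-SVP in the gas phase. The blind forecast of 9.5 kcal/mol for the barrier in electronic energy above the complex of the two partners at PBE0-D3(BJ)/def2-TZVP//B3LYP-D3(BJ)/def2-SVP in the gas phase turned out 2.5 kcal/mol too high.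

What happens once a continuum surrounds the molecules? Going from the gas phase to a conductor-like polarizable continuum model of toluene at B3LYP-D3(BJ)/def2-SVP, in electronic energy, raises the barrier, counted from the separated molecules, by 1.1 kcal/mol. Going from the gas phase to a conductor-like polarizable continuum model of acetonitrile at B3LYP-D3(BJ)/def2-SVP, in electronic energy, raises the barrier, counted from the separated molecules, by 1.9 kcal/mol. And the whole step, from one end to the other? There you find a reaction energy of -96.9 kcal/mol in electronic energy between the minima at the two ends of the path at PBE0-D3(BJ)/def2-TZVP//B3LYP-D3(BJ)/def2-SVP in the gas phase. What does each partner pay to reach its shape at the saddle point? The electronic distortion energy of partner B at B3LYP-D3(BJ)/def2-SVP in the gas phase, 5.9 kcal/mol, is smaller than that of partner A, 10.0 kcal/mol. Against that stands an electronic interaction energy of -11.3 kcal/mol between the two distorted partners at the transition state at B3LYP-D3(BJ)/def2-SVP in the gas phase.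

Now to the geometry. The new bonds of the product stand with C4-C5 at 1.48 Å at the product end of the path and C9-C2 at 1.50 Å. What about the saddle point itself? The optimised structure has C4-C5 at 2.46 Å at the transition state. The forecast of 2.62 Å for C4-C5 turned out 0.16 Å too long. Across the other forming contact you find C9-C2 at 2.43 Å. The forecast of 2.22 Å for C9-C2 turned out 0.21 Å too short.

How far have these two bonds come? Take one convention on board for that: charges are IAO charges and bond orders are Wiberg bond orders in the IAO basis, at B3LYP-D3(BJ)/def2-SVP. The saddle point carries a bond order of 0.20 for C4-C5 at the transition state and a bond order of 0.22 for C9-C2. The bonds already present in the partners appear with a bond order of 2.64 for C5-C2 and a bond order of 1.48 for N1-C9. Counted bond by bond, C4-C5 has covered 18% of the way to its product bond order, and C9-C2 has covered 21% of the way to its product bond order. On average the two forming bonds stand at 19% of their change in bond order. Set side by side, the two forming bonds give a synchronicity of 0.92 at the transition state. The blind forecast that the transition state would be early holds: this is an early transition state.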